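How high is the barrier for this step? The drawing comes first: `CN(C)[C@H]1CS[C@@](C(=O)c2ccccc2)([C:6](C)=[O:4])SC1.[IrH+:7]<-1<-2<-3<-4<-5(<-[c]6(C)[c]4(C)[c-]3(C)[c]2(C)[c]16C)[N:5](S(=O)(=O)C)CC[NH2:1]5>>CN(C)[C@H]1CS[C@@](C(=O)c2ccccc2)([C@@H:6](C)[OH:4])SC1.[Ir+:7]1<-2<-3<-4<-5(<-[c]6([c]2([c]3(C)[c]4([c-]56C)C)C)C)[NH:1]CC[N:5]1S(C)(=O)=O`. The step is the reduction of a carbonyl group by an iridium hydride and the amine bound beside it. Ir7 carries the hydride H7, and N1 of its diamine carries the proton H1. The source of the energies and geometries is OrbMol v2, which is a neural network potential. The ketone in question is the acetyl group, C6 with O4, on a dithiane ring carbon that also holds a benzoyl group, and the same ring holds a dimethylamino group. In the starting complex Ir7 carries pentamethylcyclopentadienyl and a mesylated ethylenediamine. The charges drawn on the metal and on its ring cancel, and the complex is neutral. At the start and at the end the two molecules form one complex. By the drawing, C6-H7 and O4-H1 form, and Ir7-H7 and N1-H1 break.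

The forecaster saw the structures, the type of step, the method and a remark on the start, but no number. The forecaster took the hydride H7 on the metal and the acidic proton H1 on N1 as a pair able to reduce the ketone in one concerted outer-sphere step, with no prior attachment of the ketone to the metal. It judged the five methyl groups of the ring strongly electron-donating, which made H7 a good hydride, while the methylsulfonyl group on N5 drew density away, kept the metal fairly electrophilic, left N1-H1 acidic and stabilised the product in which N5 and N1 serve the unsaturated metal. The withdrawing neighbours of C6 seemed to make it more electrophilic and to favour an early, low saddle point, though the bulk of the quaternary carbon beside it was thought to cost some energy on approach to the methylated ring. In the gas phase a hydrogen bond between H1 and O4 was taken to organise the starting complex and to offset the poorly stabilised charge separation. The forecaster reasoned that hydride movement led, with the proton lagging, along an asynchronous but concerted path. It judged from all this that the barrier was modest, with C6-H7 still long at the saddle point and Ir7-H7 stretched only a little from its resting value.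

The geometry comes first. C6-H7 is 1.26 Å in the transition state and 1.10 Å after the step. On C6-H7 in the transition structure the forecaster gave 1.60 Å, which is 0.34 Å too long. Ir7-H7 runs from 1.59 Å before the step to 1.87 Å at the transition state. The guess of 1.71 Å for Ir7-H7 in the transition structure turned out 0.16 Å too short. N1-H1 is 1.02 Å before the step and 1.07 Å at the saddle, and after the step O4-H1 is 0.99 Å. The saddle-point length of O4-H1 is left out, as the method fixes it less well. O4-C6 runs from 1.21 Å through 1.30 Å in the transition state to 1.41 Å. Ir7-N1 runs from 2.15 Å through 2.12 Å in the transition state to 2.00 Å, and before the step Ir7-N5 is 2.12 Å, at the saddle point 2.08 Å, after the step 2.00 Å. The angle Ir7-H7-C6 is 152° in the transition structure.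

OrbMol v2 approximates ωB97M-V/def2-TZVPD; a small network taught at this level on like steps corrected its electronic energies. Electronic energies hold no zero-point energy, and a hydrogen moves in this step. Counting starts at the first minimum, with gas-phase electronic energy. The step has a 15.9 kcal/mol barrier. One conformer and arrangement of the partners was followed, and a lower one may exist. End minus start comes to 0.6 kcal/mol, and the two count as level. For the barrier the guess was 9.0 kcal/mol, 6.9 kcal/mol too low.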